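Look at what sits on the reacting atoms in `O[CH2:5][CH2:7][CH3:8].[H]/[N:3]=[N:4]/[H]>>O[CH2:5][NH:4][NH2:3].[CH2:8]=[CH2:7]`. The hydroxyl group stands on C5, and C7 is the methylene next to it. C8 is the methyl end of the chain, and it carries H8. On the other partner, N3 and N4 are joined by a double bond, and each nitrogen bears one hydrogen. Now you can read off the bond changes. H8-N3 and C5-N4 are new bonds, C8-H8 and C5-C7 break, C7-C8 rises to a double bond, and N4-N3 drops to a single bond. Two bonds form and two break. At the transition state the reacting atoms form a ring of six atoms: C5, C7, C8, H8, N3 and N4.

What would you predict from that alone? The forecaster reasoned that the barrier should stand far above that of an ordinary ene reaction. It argued that a strong carbon-carbon single bond and a carbon-hydrogen bond would have to be cleaved with no adjacent pi system to activate them. It reasoned that H8, the light atom, should move first, so that the C8-H8 change would come before the stretching of C5-C7. The forecaster thought that the heavy atoms would move late, and it concluded that the transition state should lie late on the path. It expected this pronounced asynchrony to make the path run in two stages.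

Now walk the path itself with the calculation in hand. Energies are given in electronic energy at B3LYP-D3(BJ)/def2-SVP in the gas phase, unless something else is named, and a barrier is counted from the complex of the two partners. Throughout, bond orders are Wiberg bond orders in the IAO basis. Put your eye on C5-C7 and C8-H8: 3% into the stretch of the path in which the bonds change, the electronic energy at B3LYP-D3(BJ)/def2-SVP in the gas phase stands at 39.3 kcal/mol above the complex of the two partners; H8-N3 is 1.99 Å long (bond order 0.04), C5-N4 is 2.50 Å long (0.03), C8-H8 is 1.10 Å long (0.91), C5-C7 is 1.85 Å long (0.92). Where does the transition state lie? The transition state comes at 49% of the stretch of the path in which the bonds change. How high is that saddle? The calculation gives a barrier in electronic energy above the complex of the two partners at ωB97M-V/def2-TZVP//B3LYP-D3(BJ)/def2-SVP in the gas phase that comes to 98.3 kcal/mol. Beside it stands a barrier in electronic energy above the complex of the two partners at B3LYP-D3(BJ)/def2-SVP in the gas phase that comes to 87.3 kcal/mol. The blind forecast of 60.0 kcal/mol for the barrier in electronic energy above the complex of the two partners at B3LYP-D3(BJ)/def2-SVP in the gas phase lies 27.3 kcal/mol under the calculated value. How far have the bonds moved at the saddle? The blind forecast that the transition state would be late does not hold: the four forming and breaking bonds have made 34% of their change in bond order at the transition state, on average: by that measure (under 40% early, over 60% late) it is early; where it lies on the way, in per cent of the stretch, is another measure. Do the bonds change together or one after the other? The blind forecast that C8-H8 would change before C5-C7 along the path does not hold: along the path C5-C7 changes before C8-H8. C5-C7 reaches half of its change at 42% of the stretch of the path in which the bonds change, and C8-H8 reaches half of its change at 77% of that stretch. At the saddle itself, C5-C7 is further along than C8-H8 at the transition state. As for the overall form of the path, the blind forecast that the path would run in two stages does not hold: the path runs in one stage. Then look at C5-N4 and H8-N3: 75% into the stretch of the path in which the bonds change, the electronic energy at B3LYP-D3(BJ)/def2-SVP in the gas phase stands at 69.4 kcal/mol above the complex of the two partners; H8-N3 is 1.48 Å long (bond order 0.40), C5-N4 is 1.77 Å long (0.76), C8-H8 is 1.32 Å long (0.53), C5-C7 is 2.66 Å long (0.05). At 75% of that stretch the path is not yet at its end: the energy there lies 62.7 kcal/mol above the minimum at the product end of the path. The step carries a reaction energy of 6.7 kcal/mol in electronic energy between the minima at the two ends of the path at B3LYP-D3(BJ)/def2-SVP in the gas phase.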